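A cyano group and a cyanomethyl group stand on the reacting atoms of the step drawn as `C[N+:9](=[CH2:8])[C-:4](C#N)[C:2](CC#N)=[O:6]>>C[N:9]1[CH2:8][O:6][C:2](CC#N)=[C:4]1C#N`. As drawn, from left to right, this step is a ring closure of an acyl azomethine ylide to a 4-oxazoline. The left side is one open-chain molecule, `[CH2:8]=[N+:9](C)[C-:4](C#N)[C:2](=[O:6])CC#N`, and the right side is one molecule as well, `C[N:9]1[CH2:8][O:6][C:2](CC#N)=[C:4]1C#N`, which has a five-membered ring with one nitrogen and one oxygen in it. In the reactant, N9 bears the formal positive charge and a methyl group, and C4, the carbon next to it, bears the formal negative charge and the cyano group. C2 is a carbonyl carbon with O6 as its oxygen, and the cyanomethyl group stands on C2. C8 is a methylene end, doubly bonded to N9. The product carries no formal charges. The new bond on the product side is C8-O6, which forms between the methylene carbon and the carbonyl oxygen and closes the ring. No link between two atoms is gone outright in the drawing. N9-C8 drops to a single bond, and C2-O6 drops to a single bond. C4-C2 rises to a double bond inside the ring. Each reaction energy is the difference between the reactant and the product, each at its lowest located minimum: what the product side has, less what the reactant side has; the geometries, the harmonic frequencies and the energies all come from one level, B3LYP-D3(BJ)/def2-SVP in the gas phase; in this class one molecule becomes another. The electronic reaction energy of this step, -0.4 kcal/mol, becomes 0.5 kcal/mol with zero-point energy: the correction amounts to +0.9 kcal/mol. The correction is a change in zero-point energy, the energy that every vibration keeps even at absolute zero: as many molecules leave as entered, and what changes is how stiff the vibrations are. Over 17,607 computed steps of every class in which one molecule becomes another (up to 26 non-hydrogen atoms), the corrections centre on a median of 0.0 kcal/mol, with four in five between -0.9 kcal/mol and +1.9 kcal/mol; so the rule by the count of molecules reads, for a step of no known class: its electronic reaction energy unchanged, with 1.9 kcal/mol as the margin. The 55 steps counted for this class have their median correction at +1.1 kcal/mol, and four in five of the corrections lie between +0.9 kcal/mol and +1.3 kcal/mol; this step lies at the lower end of that range. Knowing the class sharpens the estimate: add 1.1 kcal/mol to the electronic reaction energy of a further step to reach the one with zero-point energy, margin 0.2 kcal/mol, that range's farthest reach from its median, which covers at least four in five of the counted steps; a margin here is on the correction alone, not on the reaction energy's own accuracy. On this step the rule by the count of molecules adds nothing: -0.4 kcal/mol against 0.5 kcal/mol computed, 0.9 kcal/mol apart, inside the count's margin of 1.9 kcal/mol. With the class's median instead, -0.4 kcal/mol plus 1.1 kcal/mol makes 0.7 kcal/mol, 0.2 kcal/mol away from the computed 0.5 kcal/mol, inside the class's margin of 0.2 kcal/mol; here the class's rule comes nearer. On the same geometries the more reliable ωB97M-V/def2-TZVP gives this step an electronic reaction energy of -5.8 kcal/mol. With zero-point energy that makes -4.9 kcal/mol, which is downhill, not uphill.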